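Question: where on its path does the saddle point of this step lie, how does that position go with the reaction energy, and does this step go with its class?

At the reactant end of the path, before any bond has started to change, every ring bond is still in place. The reaction as drawn is `CN(C)C(=O)[C:5]1=[C:7](C)[O:9][C:1](=[O:3])[C:10]1=[O:8]>>CN(C)C(=O)[C:5]([C:7](C)=[O:9])=[C:10]=[O:8].[C-:1]#[O+:3]`. As drawn, from left to right, this step is a loss of carbon monoxide from a furan-2,3-dione to an alpha-oxoketene.

The reactant is a single five-membered ring of four carbon atoms and one oxygen atom. Read round the ring, C5 is double-bonded to C7, C7 is bonded to the ring oxygen O9, O9 is bonded to C1, C1 is bonded to C10, and C10 is bonded back to C5. C1 carries O3 as a carbonyl group, and C10 carries O8 as a carbonyl group, so the two carbonyl carbons are neighbours in the ring. The substituents stand on the other two ring carbons. C7, the ring carbon bonded to O9, bears a methyl group. C5, the ring carbon bonded to C10, bears a dimethylamide group, attached through its carbonyl carbon. C1 and C10 bear nothing beyond their carbonyl oxygens, and no ring atom bears hydrogen.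

As drawn, two bonds break and no new bond forms between separate atoms: O9-C1 breaks, and C1-C10 breaks. These two cuts lift C1 and its oxygen O3 out of the ring as one unit. C1 is then bonded to O3 alone, and C1-O3 rises to a triple bond in carbon monoxide. The other ring atoms stay connected as an open chain. O9 is now bonded to C7 alone, and O9-C7 rises to a double bond. C7, with its methyl group, thus becomes an acetyl group. C5-C7 drops to a single bond. C10-C5 rises to a double bond, and C5, C10 and O8 make up the ketene unit. C5 ends up bonded to the acetyl carbon, the amide carbon and the ketene carbon. One molecule has become two, and neither product contains a ring.

How far a bond has come means the share that it has made of its change in Wiberg bond order between the path's two ends; energies are electronic, at B3LYP-D3(BJ)/def2-SVP, in the gas phase, counted from the minimum at the reactant end of the path. 30.0 kcal/mol is the barrier, +19.9 kcal/mol the reaction energy. The saddle point in numbers: O9-C1 2.11 Å (bond order 0.22) and C1-C10 2.14 Å (bond order 0.31). The 328 steps of its class, computed alike, have a median of 68% for how far the two breaking bonds have come at the saddle point, and eight of ten lie between 66% and 74%; here it is 71% on the mean: this step lies inside that span. Up to a reaction energy of +19.0 kcal/mol, their median, these steps make up the less uphill half, with saddle points at a median of 67%; the other half at 72%: in this class the bonds have come less far at the saddle points of the less uphill steps; this step is of the more uphill half. Beside two other classes computed alike, from the most downhill on, each with its median reaction energy and the median of how far the bonds have come at its saddle points: 342 steps of the kind an intramolecular Diels-Alder reaction: -36.4 kcal/mol, 35%; 72 steps of the kind a 1,3-dipolar cycloaddition of a nitrone to an imine: -11.8 kcal/mol, 44%; this step's own class, 328 steps: +19.0 kcal/mol, 68%. Over the steps of this step's class the bond in O9-C1's place is the further along at the saddle point in 77 of every 100, the one in C1-C10's place in 0; in 23 the two are level or no call can be made; for this step no call can be made. On a next step of this step's class allow for 6 points to either side of the class's median: eight of ten or more of its steps lie within that; less far the less uphill that next step is.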